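Which groups sit on the reacting atoms? The step is drawn as `C1CO[B:1]([CH2:8][CH:6]=[CH2:2])O1.C[CH:9]=[O:3]>>C[C@@H:9]([CH2:2][CH:6]=[CH2:8])[O:3][B:1]1OCCO1`.

As drawn, from left to right, this step is an allylboration of an aldehyde.

What does each molecule bring? In `[CH2:2]=[CH:6][CH2:8][B:1]1OCCO1`, boron B1 lies in a five-membered ring with two oxygen atoms and two methylene carbons, and it bears one further substituent, a three-carbon chain. C8 is the methylene carbon of that chain bonded to B1. C6 bears one hydrogen, and C2 is a terminal methylene carbon, joined to C6 by a double bond. The partner, acetaldehyde `C[CH:9]=[O:3]`, has a carbonyl group: C9 bears a methyl group and a hydrogen and is double-bonded to O3.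

Which bonds change between these atoms? Two bonds form: C2-C9 joins the terminal alkene carbon to the carbonyl carbon, and B1-O3 joins boron to the carbonyl oxygen. C8-B1 breaks, and the chain leaves boron. C2-C6 drops to a single bond, C6-C8 rises to a double bond, and O3-C9 drops to a single bond.

What is new in the product? In `[CH2:8]=[CH:6][CH2:2][C@H:9](C)[O:3][B:1]1OCCO1`, C9 bears a methyl group, a hydrogen, O3 and the chain through C2, and it is a stereocentre as drawn. B1 keeps its five-membered ring and bears O3 in place of C8.

What shape do the reacting atoms take at the saddle point? There, B1, O3, C9, C2, C6 and C8 make up a ring of six atoms, and the ring is a boat.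

Both barriers are electronic energies in the gas phase, counted from the separated molecules, on geometries from B3LYP-D3(BJ)/def2-SVP. This step's barrier is 5.7 kcal/mol at B3LYP-D3(BJ)/def2-SVP and 11.7 kcal/mol at ωB97M-V/def2-TZVP: it moves by +6.0 kcal/mol. In its class, 56 steps computed alike, the same change comes to +7.0 kcal/mol in the median and to between +5.5 kcal/mol and +8.9 kcal/mol in eight of ten: this step lies inside that span. For a next step of this class computed alike: add the class's median to the barrier at B3LYP-D3(BJ)/def2-SVP and allow for 1.9 kcal/mol: so near the sum came to the barrier at ωB97M-V/def2-TZVP in eight of ten or more of these steps. Tried on this step: 12.7 kcal/mol expected, 11.7 kcal/mol found at ωB97M-V/def2-TZVP: off by 1.0 kcal/mol, inside the allowance.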